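`C[C:6]([CH:7]=[CH2:1])=[CH2:2].c1csc([CH:9]=[O:8])c1>>C[C:6]1=[CH:7][CH2:1][C@H:9](c2cccs2)[O:8][CH2:2]1`

`O=C[C:6]([CH:7]=[CH2:1])=[CH2:2].c1csc([CH:9]=[O:8])c1>>O=C[C:6]1=[CH:7][CH2:1][C@H:9](c2cccs2)[O:8][CH2:2]1`

One class holds both reactions shown: taken from left to right as drawn, either one is a hetero-Diels-Alder reaction of a diene with a heterodienophile.

Same in the methyl member and the formyl member: one left-hand partner is an aldehyde, with C9 as the carbonyl carbon, O8 as its oxygen and a thiophene ring on C9. The other partner is a diene: C1 double-bonded to C7, C7 single-bonded to C6, C6 double-bonded to C2. The right-hand side is one molecule, a six-membered ring of C6, C7, C1, C9, O8 and C2, with the thiophene ring still on C9. Two bonds form, C1-C9 and C2-O8. No atom pair comes apart; what is gone is three double bonds. C1-C7 drops to a single bond, C6-C2 drops to a single bond, and C9-O8 drops to a single bond, while C7-C6 rises to a double bond.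

The one group changed is the one on C6: a methyl group in the methyl member, a formyl group in the formyl member. On the left-hand side it stands on the inner diene carbon C6, double-bonded to C2. On the right-hand side it stands on ring atom C6, double-bonded to C7 and single-bonded to C2. C6 gets no new partner, but its own bonds to C2 and C7 change, and it is the direct neighbour of C2, the carbon that gets the new bond to O8.

The four numbers rest on the structures optimised in the gas phase; the level B3LYP-D3(BJ)/def2-SVP and electronic energy are common to the four reaction energies; two reaction energies within 1.0 kcal/mol of each other are too close to call; otherwise the more negative one is named as the lower; right-hand side less left-hand side, taken between the separate, relaxed molecules of the two sides: that is either member's reaction energy. In the gas phase the methyl member shows a reaction energy of -22.0 kcal/mol, the formyl member one of -24.9 kcal/mol: a difference of 2.9 kcal/mol, and the formyl member lies lower. The methyl member has a reaction energy of -20.7 kcal/mol in a conductor-like polarizable continuum model of toluene, the formyl member one of -24.0 kcal/mol; the two differ by 3.3 kcal/mol, with the formyl member the lower. The difference, the formyl member's reaction energy less the methyl member's, is what a formal exchange would cost or give: the formyl member's reaction forwards together with the methyl member's backwards. Putting the conductor-like model of toluene in place of the gas phase shifts the methyl member's reaction energy by +1.3 kcal/mol and the formyl member's by +0.9 kcal/mol; the difference reads -2.9 kcal/mol in the gas phase and -3.3 kcal/mol in the conductor-like model of toluene and so changes by 0.4 kcal/mol. Within the class (479 counted pairs from 470 reactions), by size, reaction energies shift by 1.1 kcal/mol in the median and differences change by 0.3 kcal/mol; eight in ten differences change by no more than 0.7 kcal/mol; 337 pairs can be ranked in the gas phase, and in the conductor-like model of toluene the ranking is unchanged in 324, reversed in none and lost, as too close, in 13; that count includes this pair. In the case of one more pair from this class, take the difference as it stands in the gas phase and use that value in the conductor-like model of toluene: eight pairs out of ten stay within 0.7 kcal/mol; the lower member stays the lower in 324 of 337 pairs that can be ranked; the 0.3 kcal/mol of a difference compares with 1.1 kcal/mol for a reaction energy on its own: at least double; whether the continuum model is right in itself, these counts do not say. This pair: a change of 0.4 kcal/mol in the difference, within the 0.7 kcal/mol that covers eight pairs in ten; and the formyl member keeps the lower reaction energy from the gas phase to the conductor-like model of toluene.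

How often such an estimate holds was counted on some computed cases of the class; for further cases it may hold less often.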